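The forecaster thought of a ring opening with a proton handed over inside a six-membered arrangement. I keep that thought aside and read the structures myself.

The reactant is `[H]/[N:3]=[C:2]1\CC(N)[C:1](O)([OH:5])[CH:9]1N`. It is a five-membered carbon ring. C1 carries two hydroxyl groups, and one of them is O5 with H5. C9 sits beside C1 in the ring and bears an amino group. C2 comes next and holds the exocyclic imine nitrogen N3. The product is `NC(C/[C:2]([NH2:3])=[CH:9]\N)[C:1](O)=[O:5]`. It is an open chain.

I set the two pictures side by side. N3-H5 forms. O5-H5 breaks. C1-C9 breaks, so the ring opens. C1-O5 rises to a double bond. C2-C9 rises to a double bond. C2-N3 drops to a single bond. I count the reacting atoms: H5, O5, C1, C9, C2, N3. Six atoms, one ring at the saddle point.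

Now the forecaster's reasoning. The forecaster reasoned that the new carbonyl group at C1 should ease the cleavage, and that the second hydroxyl group would help it. It reasoned that the amino groups around the new carbon-carbon double bond would help as well. Opening the small ring was expected to help too. The forecaster thought that breaking a carbon-carbon bond and an oxygen-hydrogen bond in one motion should remain costly. It reasoned that the imine nitrogen would be a middling acceptor for the proton. From these points the forecaster concluded that the barrier should be that of a thermal fragmentation eased by its substituents. The forecaster assumed that oxygen and nitrogen would pull on the proton about equally. It pictured the carbon-carbon bond as only partly stretched at that point, so it expected a central transition state. It expected H5 to sit closer to O5 than to N3, with both distances stretched beyond normal bonds.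

I commit to the geometry next. How are the three bonds at the saddle point? The calculation gives N3-H5 at 1.21 Å and O5-H5 at 1.36 Å and C1-C9 at 1.83 Å at the transition state. The forecaster's guess that H5 would sit closer to O5 than to N3 does not hold.

How far has each bond changed? One convention comes here: the bond orders are of Wiberg's kind, in the IAO basis and the charges are IAO charges, at B3LYP-D3(BJ)/def2-SVP on the data set's geometries. On the proton's two bonds: N3-H5 has made 59% of its change in bond order at the transition state, and O5-H5 has made 60% of its change in bond order. On the ring bond: C1-C9 has made 38% of its change in bond order. The calculation gives a bond order of 0.58 for C1-C9. As an average, the three forming and breaking bonds have made 52% of their change in bond order on average. The calculation also gives a synchronicity of 0.86 at the transition state.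

Now I need energies. The convention is this: the level is B3LYP-D3/TZVP in the gas phase and the energies are given in electronic energy, unless something else is named; a barrier is counted from the reactant as the data set optimised it on its own. The RGD1 data set gives the energies, at B3LYP-D3/TZVP; ours, on the set's geometries, are the bond orders and charges, at B3LYP-D3(BJ)/def2-SVP; the set assigned the saddle point to this reaction with a trained classifier, and it reports no path followed from it at a DFT level. How high is the climb? The calculation gives a barrier in electronic energy at B3LYP-D3/TZVP in the gas phase (above the reactant as the data set optimised it on its own) that comes to 43.2 kcal/mol. What lies on the other side? The calculation gives a reaction energy in electronic energy at B3LYP-D3/TZVP in the gas phase (between the molecules of the two sides, each as the data set optimised it on its own) that comes to -8.6 kcal/mol. For the way back it gives a 51.8 kcal/mol reverse barrier in electronic energy at B3LYP-D3/TZVP in the gas phase (above the product as the data set optimised it on its own).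

I go through the verdicts one at a time. On the position of the saddle point: the blind forecast that the transition state would be central holds: the transition state is central. On the new bond to nitrogen: the blind forecast of 1.28 Å for N3-H5 at the transition state is 0.07 Å longer than the calculated value and counts as a hit. On the bond to oxygen: the forecast of 1.18 Å for O5-H5 is 0.18 Å shorter than the calculated value. On the barrier: the blind forecast of 27.0 kcal/mol for the barrier in electronic energy at B3LYP-D3/TZVP in the gas phase (above the reactant as the data set optimised it on its own) lies 16.2 kcal/mol under the calculated value.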